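How high is the barrier of this step, and which number do I quote?

Begin with the drawing: `C1CC1[N+:9](=[CH2:4])[O-:6].C[C:7](C)=[CH:2][N+](=O)[O-]>>C[C:7]1(C)[O:6][N:9](C2CC2)[CH2:4][C@@H:2]1[N+](=O)[O-]`. On the nitrone, C4 is an unsubstituted methylene end joined to N9, N9 carries the cyclopropyl group, and O6 sits on N9 as the other end. On the alkene, C7 carries two methyl groups, and C2 carries the nitro group and one hydrogen. Two bonds form, C4-C2 and O6-C7. The product ring holds O6, N9, C4, C2 and C7, five atoms.

The step drawn here, read from left to right, is a 1,3-dipolar cycloaddition of a nitrone to an alkene.

What would a forecaster say from these structures alone? The forecaster reasoned that the nitro group should make the alkene strongly electron-poor. It expected the nitrone oxygen to bond at the distal carbon C7, and that match should lower the barrier. The forecaster argued that the two methyl groups on C7 would make the transition state pay for the new bond there. For the reaction energy, the forecaster reasoned that two pi bonds turning into two sigma bonds should release energy. It expected the quaternary carbon and the lost conjugation of the nitro group to temper that release.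

Now to your second question. There is one saddle point here, and several correct numbers describe it. In what comes next, energies are given in electronic energy at ωB97M-V/def2-TZVP//B3LYP-D3(BJ)/def2-SVP in the gas phase and a barrier is counted from the separated molecules, unless something else is named.

Starting from the bare electronic energy, the calculation puts the step at an 8.0 kcal/mol barrier at ωB97M-V/def2-TZVP//B3LYP-D3(BJ)/def2-SVP in the gas phase, in electronic energy, above the separated molecules. The blind forecast of 14.0 kcal/mol for the barrier in electronic energy above the separated molecules at ωB97M-V/def2-TZVP//B3LYP-D3(BJ)/def2-SVP in the gas phase proved 6.0 kcal/mol too high.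

Zero-point energy brings a 9.5 kcal/mol barrier at ωB97M-V/def2-TZVP//B3LYP-D3(BJ)/def2-SVP in the gas phase, in electronic energy with zero-point energy, above the separated molecules. Enthalpy comes next, with an 8.9 kcal/mol barrier at ωB97M-V/def2-TZVP//B3LYP-D3(BJ)/def2-SVP in the gas phase, in enthalpy, above the separated molecules. Free energy then shows a 23.3 kcal/mol barrier at ωB97M-V/def2-TZVP//B3LYP-D3(BJ)/def2-SVP in the gas phase, in free energy (harmonic, 1 atm), above the separated molecules. The low-mode treatment gives a 23.6 kcal/mol barrier at ωB97M-V/def2-TZVP//B3LYP-D3(BJ)/def2-SVP in the gas phase, in free energy (low modes after Grimme, 1 atm), above the separated molecules.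

The standard state of a free energy is the reference at which every species is taken to stand: a fixed molar concentration for dissolved species, a fixed pressure for gases. At the molar reference, the harmonic treatment gives a 21.4 kcal/mol barrier at ωB97M-V/def2-TZVP//B3LYP-D3(BJ)/def2-SVP in the gas phase, in free energy (harmonic, 1 M), above the separated molecules. The low-mode treatment there yields a 21.7 kcal/mol barrier at ωB97M-V/def2-TZVP//B3LYP-D3(BJ)/def2-SVP in the gas phase, in free energy (low modes after Grimme, 1 M), above the separated molecules.

So far every count began at the separated molecules. The two partners also form a complex at the reactant end of the path. Counted from it, the calculation finds a 16.9 kcal/mol barrier at ωB97M-V/def2-TZVP//B3LYP-D3(BJ)/def2-SVP in the gas phase, in electronic energy, above the complex of the two partners. From that same complex, the low-mode free energy comes out as a 19.1 kcal/mol barrier at ωB97M-V/def2-TZVP//B3LYP-D3(BJ)/def2-SVP in the gas phase, in free energy (low modes after Grimme, 1 atm), above the complex of the two partners. Counted from the complex of the two partners the barrier in electronic energy at B3LYP-D3(BJ)/def2-SVP in the gas phase is 11.5 kcal/mol higher than counted from the separated molecules. The depth of the complex is no sharp number here: in a double-zeta basis close partners borrow each other's basis functions, and that lowers both the complex and the transition state by a few kcal/mol against the separated molecules.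

Last comes where the step leads. The path ends with a -27.5 kcal/mol reaction energy at ωB97M-V/def2-TZVP//B3LYP-D3(BJ)/def2-SVP in the gas phase, in electronic energy, between the minima at the two ends of the path. The geometry level shows a -19.9 kcal/mol reaction energy at B3LYP-D3(BJ)/def2-SVP in the gas phase, in electronic energy, between the minima at the two ends of the path. The calculation also gives a -36.3 kcal/mol reaction energy at ωB97M-V/def2-TZVP//B3LYP-D3(BJ)/def2-SVP in the gas phase, in electronic energy, between the separate, relaxed molecules of the two sides. The blind forecast of -20.0 kcal/mol for the reaction energy in electronic energy between the separate, relaxed molecules of the two sides at ωB97M-V/def2-TZVP//B3LYP-D3(BJ)/def2-SVP in the gas phase proved 16.3 kcal/mol too high.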